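`C[CH:1]=[C:3]=O.CC(C)(C)[CH:4]=[O:5]`

A methyl group and one hydrogen sit on C1 of the ketene `C[CH:1]=[C:3]=O`, and C3, the neighbouring ketene carbon, bears the ketene oxygen. A tert-butyl group and one hydrogen sit on C4 of the aldehyde `CC(C)(C)[CH:4]=[O:5]`, whose carbonyl oxygen is O5. The product side holds the single molecule `CC(C)(C)[C@H:4]1[C@@H:1](C)[C:3](=O)[O:5]1`. As drawn, from left to right, this step is a [2+2] cycloaddition of a ketene with a carbonyl compound to a beta-lactone. On the reactant side, C1 and C3 share a double bond, and C4 and O5 share the other double bond that the step engages. Each end of the ketene double bond becomes attached to one end of the aldehyde double bond. C1-C4 forms between the carbon bearing the methyl group and the carbon bearing the tert-butyl group. C3-O5 forms between the ketene carbon bearing the oxygen and the aldehyde oxygen. C1-C3 drops to a single bond, and C4-O5 drops to a single bond. The product contains a four-membered ring of three carbons and one oxygen. C3 becomes the carbonyl carbon of a cyclic ester, with O5 as its ring oxygen. C1 and C4 are stereocentres in the product, and the drawing specifies the configuration at each. A single level serves throughout, B3LYP-D3(BJ)/def2-SVP in the gas phase, for geometries and harmonic frequencies too; throughout this class two molecules become one; a reaction energy here is the product side's energy less the reactant side's, taken between the separate, relaxed molecules of the two sides. This step's reaction energy is -30.6 kcal/mol in electronic energy and -25.4 kcal/mol with zero-point energy: a correction of +5.2 kcal/mol. Joining two molecules into one turns part of their free motion into vibrations; each vibration holds zero-point energy even at absolute zero, and the product side carries more of that energy. For the 22,029 computed steps of whatever class in which two molecules become one, the largest with 28 non-hydrogen atoms, the median correction is +4.5 kcal/mol, four in five from +3.4 kcal/mol to +5.6 kcal/mol; for a step whose class is not counted, that gives: electronic reaction energy plus 4.5 kcal/mol, margin 1.1 kcal/mol. That count is mostly of cycloadditions, though, and a whole class of any kind can lie outside its margin. In this one class 383 steps are counted: median correction +4.8 kcal/mol, four fifths of them between +4.2 kcal/mol and +5.2 kcal/mol; this step's own correction lies at the upper end of that range. With the class known, add 4.8 kcal/mol to a further step's electronic reaction energy to get the one with zero-point energy, with a margin of 0.6 kcal/mol, as far as that range reaches from the median; a margin here is on the correction alone, not on the reaction energy's own accuracy. On this step, by the count of molecules alone, -30.6 kcal/mol plus 4.5 kcal/mol gives -26.1 kcal/mol, 0.7 kcal/mol from the computed -25.4 kcal/mol: inside the count's margin of 1.1 kcal/mol. The class's rule yields -30.6 kcal/mol plus 4.8 kcal/mol, that is -25.8 kcal/mol, and leaves 0.4 kcal/mol to the computed -25.4 kcal/mol: inside the class's margin of 0.6 kcal/mol; the nearer estimate is the class's.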